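What is the barrier of the step `C/[N+:8]([O-:1])=[CH:2]/C1CC1.FC[C:4]#[CH:7]>>C[N:8]1[O:1][CH:7]=[C:4](CF)[C@@H:2]1C1CC1`, and how does its value depend on the kind of energy quoted? C2 carries a hydrogen and a cyclopropyl group and is double-bonded to N8. N8 bears a methyl group and the formally negative O1. Across the triple bond, C4 carries the fluoromethyl group and C7 carries a hydrogen. The step drawn here, read from left to right, is a 1,3-dipolar cycloaddition of a nitrone to an alkyne. The bonds C2-C4 and O1-C7 form, C2-N8 drops to a single bond, and C4-C7 drops to a double bond. The product holds a five-membered ring of C2, C4, C7, O1 and N8.

The forecaster reasoned that a nitrone carbon would prefer the terminal carbon of such an alkyne. It reasoned that joining C2 to C4 would carry an extra cost from the fluoromethyl group. It thought the fluoromethyl group would make C4 slightly electrophilic, and that this would partly compensate. The forecaster reasoned that the cyclopropyl group on C2 would raise the nucleophilicity of the nitrone and lower the barrier a little. The forecaster concluded that the orientation drawn would be the disfavoured one and that it would push the barrier up. The forecaster reasoned that the reaction energy would come from two pi bonds giving way to two new sigma bonds. It expected a greater gain with an alkyne than with an alkene partner. It expected the new ring to be a stable one, and it expected the lost delocalisation of the nitrone to cost a little. The forecaster concluded that the step would run strongly downhill.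

Unless something else is named, barriers are counted from the separated molecules and given in electronic energy, in the gas phase, at ωB97M-V/def2-TZVP//B3LYP-D3(BJ)/def2-SVP. The calculation gives a barrier that comes to 9.5 kcal/mol in electronic energy above the separated molecules at ωB97M-V/def2-TZVP//B3LYP-D3(BJ)/def2-SVP in the gas phase. The blind forecast of 18.5 kcal/mol for the barrier in electronic energy above the separated molecules at ωB97M-V/def2-TZVP//B3LYP-D3(BJ)/def2-SVP in the gas phase lies 9.0 kcal/mol over the calculated value.

Zero-point energy enters next, giving a barrier that comes to 10.8 kcal/mol in electronic energy with zero-point energy above the separated molecules at ωB97M-V/def2-TZVP//B3LYP-D3(BJ)/def2-SVP in the gas phase. Enthalpy comes after it, with a barrier that comes to 10.1 kcal/mol in enthalpy above the separated molecules at ωB97M-V/def2-TZVP//B3LYP-D3(BJ)/def2-SVP in the gas phase. In free energy the same saddle point stands at a barrier that comes to 24.3 kcal/mol in free energy (harmonic, 1 atm) above the separated molecules at ωB97M-V/def2-TZVP//B3LYP-D3(BJ)/def2-SVP in the gas phase. The treatment of low modes after Grimme gives each vibration an entropy between that of a harmonic oscillator and that of a free rotor, closer to the rotor the softer the vibration, while zero-point energy and enthalpy stay harmonic. This treatment yields a barrier that comes to 24.2 kcal/mol in free energy (low modes after Grimme, 1 atm) above the separated molecules at ωB97M-V/def2-TZVP//B3LYP-D3(BJ)/def2-SVP in the gas phase. The standard state is the remaining choice, and the harmonic treatment there arrives at a barrier that comes to 22.4 kcal/mol in free energy (harmonic, 1 M) above the separated molecules at ωB97M-V/def2-TZVP//B3LYP-D3(BJ)/def2-SVP in the gas phase. The low-mode treatment arrives at a barrier that comes to 22.3 kcal/mol in free energy (low modes after Grimme, 1 M) above the separated molecules at ωB97M-V/def2-TZVP//B3LYP-D3(BJ)/def2-SVP in the gas phase.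

The path ends in a reaction energy that comes to -45.0 kcal/mol in electronic energy between the minima at the two ends of the path at ωB97M-V/def2-TZVP//B3LYP-D3(BJ)/def2-SVP in the gas phase. The same path shows a reaction energy that comes to -42.9 kcal/mol in electronic energy between the minima at the two ends of the path at B3LYP-D3(BJ)/def2-SVP in the gas phase. The two sides show a reaction energy that comes to -52.1 kcal/mol in electronic energy between the separate, relaxed molecules of the two sides at ωB97M-V/def2-TZVP//B3LYP-D3(BJ)/def2-SVP in the gas phase. The blind forecast of -40.0 kcal/mol for the reaction energy in electronic energy between the separate, relaxed molecules of the two sides at ωB97M-V/def2-TZVP//B3LYP-D3(BJ)/def2-SVP in the gas phase lies 12.1 kcal/mol over the calculated value.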